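The bonds to make and break can be read straight off `CC[C@H:5]([CH2:1]C(F)(F)F)[O:3][C:8](SC)=[S:9]>>CC/[CH:5]=[CH:1]\C(F)(F)F.CS[C:8](=[O:3])[SH:9]`: H1-S9 forms, H1-C1 breaks and C5-O3 breaks. H1 starts on C1, the carbon that carries the trifluoromethyl group, and it ends up on S9, the sulfur drawn doubly bonded to C8. C5 carries the ethyl group and the oxygen O3. On the product side of the drawing, C1-C5 rises to a double bond, O3-C8 rises to a double bond and C8-S9 drops to a single bond. As drawn, from left to right, this step is a Chugaev elimination. At the saddle point the reacting atoms form a ring of six atoms: H1, C1, C5, O3, C8 and S9.

The saddle point and the minima on both sides were optimised at B3LYP-D3(BJ)/def2-SVP, and every other level here is a single point on those geometries. A barrier in a paper is always a barrier at some level, and a working chemist has to keep that in view. How high is this barrier at the level that found the geometries? What do the other levels give for the same saddle point? And how far does each one stand from the number at the geometry's own level?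

Unless something else is named, an energy here is an electronic energy at B3LYP-D3(BJ)/def2-SVP in the gas phase and a barrier is counted from the reactant at its lowest located minimum. For this saddle point the calculation has a 38.8 kcal/mol barrier in electronic energy above the reactant at its lowest located minimum at B3LYP-D3(BJ)/def2-SVP in the gas phase. Now the other levels, one functional at a time. The single point with the second functional brings a 40.2 kcal/mol barrier in electronic energy above the reactant at its lowest located minimum at PBE0-D3(BJ)/def2-TZVP//B3LYP-D3(BJ)/def2-SVP in the gas phase. The remaining two single points share a functional and differ in basis set. The one of them with the split-valence name shows a 45.0 kcal/mol barrier in electronic energy above the reactant at its lowest located minimum at ωB97X-D/def2-SVP//B3LYP-D3(BJ)/def2-SVP in the gas phase. Its partner arrives at a 43.3 kcal/mol barrier in electronic energy above the reactant at its lowest located minimum at ωB97X-D/def2-TZVP//B3LYP-D3(BJ)/def2-SVP in the gas phase.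

Now the energy between the two sides of the drawn equation. The starting point here is a reaction energy that comes to 20.0 kcal/mol in electronic energy between the separate, relaxed molecules of the two sides at B3LYP-D3(BJ)/def2-SVP in the gas phase. Next comes a reaction energy that comes to 18.4 kcal/mol in electronic energy between the separate, relaxed molecules of the two sides at PBE0-D3(BJ)/def2-TZVP//B3LYP-D3(BJ)/def2-SVP in the gas phase. The pair that shares a functional then has a reaction energy that comes to 21.2 kcal/mol in electronic energy between the separate, relaxed molecules of the two sides at ωB97X-D/def2-SVP//B3LYP-D3(BJ)/def2-SVP in the gas phase. Its second member gives a reaction energy that comes to 15.2 kcal/mol in electronic energy between the separate, relaxed molecules of the two sides at ωB97X-D/def2-TZVP//B3LYP-D3(BJ)/def2-SVP in the gas phase.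

Back to the barrier, and to how far each single point stands from the geometry's own level. Take the second functional again. Set against B3LYP-D3(BJ)/def2-SVP, PBE0-D3(BJ)/def2-TZVP//B3LYP-D3(BJ)/def2-SVP raises the barrier, counted from the reactant at its lowest located minimum, by 1.4 kcal/mol; both barriers are in electronic energy in the gas phase. Then the pair, in the same order as before. Set against B3LYP-D3(BJ)/def2-SVP, ωB97X-D/def2-SVP//B3LYP-D3(BJ)/def2-SVP raises the barrier, counted from the reactant at its lowest located minimum, by 6.2 kcal/mol; both barriers are in electronic energy in the gas phase. Set against B3LYP-D3(BJ)/def2-SVP, ωB97X-D/def2-TZVP//B3LYP-D3(BJ)/def2-SVP raises the barrier, counted from the reactant at its lowest located minimum, by 4.5 kcal/mol; both barriers are in electronic energy in the gas phase.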